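`Br[C:4]#[N+:2][O-:7].Cc1cccc([C:6](C)=[O:1])c1`

Five atoms make up the ring I have to watch: C4, N2, O7, C6 and O1. The step as drawn is `Br[C:4]#[N+:2][O-:7].Cc1cccc([C:6](C)=[O:1])c1>>Cc1cccc([C@@:6]2(C)[O:7][N:2]=[C:4](Br)[O:1]2)c1`. The step drawn here, read from left to right, is a 1,3-dipolar cycloaddition of a nitrile oxide to a carbonyl group.

I read the left side first. C4 carries the bromine and is drawn with a triple bond to N2. N2 carries O7. N2 has a formal plus charge and O7 a formal minus charge. That is one partner, with three of my five atoms in a row: C4, N2, O7. The other partner brings the remaining two. C6 is double-bonded to O1. C6 also carries a methyl group and a benzene ring, and that ring bears a second methyl group.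

Now the right side. The five atoms are closed into one ring. O7 is bonded to N2 and C6. O1 is bonded to C6 and C4. C4 keeps the bromine, and C6 keeps its methyl group and its benzene ring. The formal charges are gone.

So I have my bond list. Two bonds form: C4-O1 and O7-C6. C4-N2 is drawn triple on the left and double on the right. O1-C6 is drawn double on the left and single on the right. Those are the bonds I track along the path.

What follows is electronic energy at B3LYP-D3(BJ)/def2-SVP in the gas phase, with each barrier counted from the complex of the two partners, wherever nothing else is named. Bond orders are Wiberg bond orders in the IAO basis.

I start with the two new bonds, C4-O1 and O7-C6. In the calculation, at 3% of the stretch of the path in which the bonds change, the electronic energy at B3LYP-D3(BJ)/def2-SVP in the gas phase is 11.1 kcal/mol above the complex of the two partners, with C4-O1 at 2.32 Å (bond order 0.05), O7-C6 at 2.51 Å (0.06).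

Where does the transition state lie? The transition state is reached at 34% of the stretch of the path in which the bonds change.

How high is the barrier? The computed climb is a barrier of 18.8 kcal/mol above the complex of the two partners, in electronic energy at B3LYP-D3(BJ)/def2-SVP in the gas phase. Beside it, the calculation also has a barrier of 19.4 kcal/mol above the complex of the two partners, in electronic energy at ωB97M-V/def2-TZVP//B3LYP-D3(BJ)/def2-SVP in the gas phase.

How far have the forming bonds come at the transition state? At the transition state the two forming bonds stand, on average, at 28% of their change in bond order; under 40% counts as early and over 60% as late, so it is early; the per cent of the stretch measures something else, the place on the way. The path has a single stage.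

I return to C4-O1 and O7-C6. Then, at 97% of the stretch of the path in which the bonds change, the electronic energy at B3LYP-D3(BJ)/def2-SVP in the gas phase is 18.5 kcal/mol below the complex of the two partners, with C4-O1 at 1.37 Å (bond order 1.03), O7-C6 at 1.54 Å (0.84). The path goes on beyond the point at 97% of that stretch: the energy there is still 5.6 kcal/mol above the minimum at the product end of the path. The calculation gives a reaction energy of -24.1 kcal/mol between the minima at the two ends of the path, in electronic energy at B3LYP-D3(BJ)/def2-SVP in the gas phase. With the geometries unchanged, a better level, ωB97M-V/def2-TZVP, gives this step a reaction energy of -35.6 kcal/mol.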